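Bonds to sort out in `COC(=O)C[C:7]#[N+:5][S-:3].CC(=O)O[CH:9]=[CH2:1]>>COC(=O)C[C:7]1=[N:5][S:3][CH2:1][C@H:9]1OC(C)=O`: C7-C9 and S3-C1 are the new ones, and nothing breaks outright. The step drawn here, read from left to right, is a 1,3-dipolar cycloaddition of a nitrile sulfide to an alkene.

Left side, the nitrile sulfide: `COC(=O)C[C:7]#[N+:5][S-:3]`. It is a chain of three heavy atoms, C7, N5 and S3, with C7 triply bonded to N5 and N5 singly bonded to S3. Formal charges as drawn: plus on N5, minus on S3. C7 is the carbon end of the chain and S3 the sulfur end, and these two atoms take the new bonds. C7 carries one substituent, a methylene carbon, and that methylene carries a methyl ester. One methylene carbon therefore stands between C7 and the ester carbonyl.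

Now the alkene: `CC(=O)O[CH:9]=[CH2:1]`. C9 and C1 are joined by a double bond. C1 is a bare methylene end with two hydrogens. C9 has one hydrogen and the oxygen of an acetoxy group, so this substituent sits directly on a reacting atom through its oxygen.

The pairing as drawn: C7 goes to C9, the oxygen-bearing carbon, and S3 goes to C1, the methylene end.

Right side, the product: `COC(=O)C[C:7]1=[N:5][S:3][CH2:1][C@H:9]1OC(C)=O`. The new ring is five-membered, with one sulfur, one nitrogen and three carbons. Going round it by labels: C7, N5, S3, C1, C9, and back to C7. C7-N5 is drawn triple on the left and double on the right. C9-C1 drops to a single bond. The formal charges on N5 and S3 are gone, and the product is drawn neutral. N5 ends up with two neighbours, C7 and S3, and S3 with two, N5 and C1. C1 is now a ring methylene between S3 and C9. C7 keeps its side chain, the methylene with the methyl ester, and C9 keeps its acetoxy group, so the two substituents stand on adjacent ring atoms. C9 is drawn with a defined configuration, and it is the one stereocentre in the product.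

Bookkeeping for the groups: the methyl ester and the acetoxy group come through with their own bonds unchanged, as drawn on both sides.

A bond's progress is the share made of its change in Wiberg bond order from end to end of the path; the energies, electronic, in the gas phase, at B3LYP-D3(BJ)/def2-SVP, count from the complex of the two partners. The barrier comes to 13.1 kcal/mol, the reaction energy to -35.3 kcal/mol. The saddle point in numbers: C7-C9 2.25 Å (bond order 0.29) and S3-C1 2.66 Å (bond order 0.30). On the mean the two forming bonds have come 31% of their way at the saddle point; the 410 steps of its class computed alike show a median of 27%, eight of ten between 22% and 32%: this step lies at the upper edge of that span, within a point of its end. These steps split at their median reaction energy, -33.6 kcal/mol: the more downhill half has its saddle points at a median of 26%, the other half at 29%: in this class the bonds have come less far at the saddle points of the more downhill steps; this step is of the more downhill half. Three classes, computed alike and ordered by their median reaction energies, each with that median and, behind it, the median of how far the bonds have come at its saddle points: this step's own class, 410 steps: -33.6 kcal/mol, 27%; 94 steps of the kind a six-electron ring closure of a dienylketene to a cyclohexa-2,4-dienone: -28.2 kcal/mol, 28%; 210 steps of the kind a Diels-Alder reaction of an azine with an alkene: -7.0 kcal/mol, 42%. A next step of this step's class has 5 points to allow for around the class's median: eight of ten or more of its steps keep within that; less far the more downhill that next step is. With the geometries unchanged, a better level, ωB97M-V/def2-TZVP, gives this step a reaction energy of -45.4 kcal/mol. At ωB97M-V/def2-TZVP the median reaction energy for this step's class would be about -44 kcal/mol in place of -33.6 kcal/mol. At ωB97M-V/def2-TZVP the median reaction energy for the Diels-Alder reaction of an azine with an alkene would be about -13 kcal/mol in place of -7.0 kcal/mol.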